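`O=[C:2]1[O:6][CH2:5][C@@H:8]1O`

Which bonds change when this four-membered lactone comes apart, and what does the calculation say about its barrier?

As drawn, a carbonyl oxygen sits on C2 and a hydroxyl group sits on its ring neighbour C8: `O=[C:2]1[O:6][CH2:5][C@@H:8]1O>>[O:6]=[CH2:5].O=[C:2]=[CH:8]O`. A carbon-carbon bond breaks, a carbon-oxygen bond breaks, a carbon-carbon single bond becomes a double bond and a carbon-oxygen single bond becomes a double bond: this pattern the step shares with the other members of its class, steps that start from one molecule, all from two public data sets, all recomputed alike. Membership goes by the changing bonds and by which of them share an atom, not by what else the molecule bears; the largest member has 9 non-hydrogen atoms.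

Take the reactant slowly. It is a lactone, and its ring runs from C2 to O6, on to C5, on to C8 and back to C2. C2 is the carbonyl carbon, bonded to the ring oxygen O6 and to C8. O6 is the ester oxygen and bears nothing beyond C2 and C5. C5 is a methylene carbon. C8 carries one hydrogen beside its hydroxyl group and is the one stereocentre of the drawing. Two ring bonds break, C8-C5 and O6-C2, and these two share no atom. The ring is gone in the products, and each new molecule has a new double bond. O6 and C5 make up formaldehyde, with the double bond between them. C2 and C8 make up hydroxyketene, with the double bond between them, and C2 now bears two double bonds and no single bond.

Geometries from B3LYP-D3(BJ)/def2-SVP; on them electronic energies in the gas phase, barriers from the minimum at the reactant end of the path. This step's barrier reads 55.0 kcal/mol at B3LYP/def2-SVP and 54.6 kcal/mol at B3LYP-D3(BJ)/def2-SVP, a move by -0.4 kcal/mol. The 99 steps of its class computed alike show -0.5 kcal/mol in the median for that change, eight of ten between -0.8 kcal/mol and -0.2 kcal/mol: this step lies inside that span. For a next step of this class computed alike, add the class's median to its barrier at B3LYP/def2-SVP and allow 0.3 kcal/mol either way for the barrier at B3LYP-D3(BJ)/def2-SVP: the sum lay that near in eight of ten or more of the steps counted. Left as it stands, this step's 55.0 kcal/mol at B3LYP/def2-SVP lies 0.4 kcal/mol from its barrier at B3LYP-D3(BJ)/def2-SVP; the class's median added gives a sum of 54.5 kcal/mol, 0.1 kcal/mol away: within the allowance. The 99 steps counted include this step.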